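Consider first what the drawing offers. The five-membered ring of `CO[c:9]1[cH:7][cH:4]o[cH:6]1` carries a methoxy group on C9. C9 is bonded directly to C6, one of the two ring carbons attached to the ring oxygen. The other such carbon, C4, is bonded to C7, and C4, C6 and C7 each carry one hydrogen. In `[O:3]=[CH:5]Cc1cccc(Cl)c1`, the carbonyl carbon C5 bears a hydrogen and a methylene group that leads to a chlorophenyl ring, and the carbonyl oxygen is O3.

The reaction as drawn is `CO[c:9]1[cH:7][cH:4]o[cH:6]1.Clc1cccc(C[CH:5]=[O:3])c1>>CO[C:9]1=[CH:7][C@@H:4]2O[C@H:6]1[C@H:5](Cc1cccc(Cl)c1)[O:3]2`. As drawn, from left to right, this step is a hetero-Diels-Alder reaction of a diene with a heterodienophile.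

Two bonds form, C6-C5 and C4-O3. C5-O3 drops to a single bond, and C9-C7 rises to a double bond, with the methoxy group still on C9 in the product. At the saddle point the reacting atoms form a ring of six atoms, and the shape is endo.

The saddle point and the minima on both sides were optimised at B3LYP-D3(BJ)/def2-SVP, and every other level in this discussion is a single point on those geometries. What does each of these levels give for the barrier on the same structures? And does the sign of the reaction energy stay the same from level to level? Unless something else is named, an energy here is an electronic energy at B3LYP-D3(BJ)/def2-SVP in the gas phase and a barrier is counted from the separated molecules.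

Take B3LYP/6-31G(d) to begin with, a level whose name opens as that of the geometry's own level does. In electronic energy in the gas phase, the change from B3LYP-D3(BJ)/def2-SVP to B3LYP/6-31G(d)//B3LYP-D3(BJ)/def2-SVP raises the barrier, counted from the separated molecules, by 7.5 kcal/mol. Next stands M06-2X/6-311+G(d,p), which carries another name and another basis set. In electronic energy in the gas phase, the change from B3LYP-D3(BJ)/def2-SVP to M06-2X/6-311+G(d,p)//B3LYP-D3(BJ)/def2-SVP raises the barrier, counted from the separated molecules, by 2.6 kcal/mol. Two levels remain, and their names open with the same Greek letter. For the one with the triple-zeta basis set in its name, in electronic energy in the gas phase, the change from B3LYP-D3(BJ)/def2-SVP to ωB97M-V/def2-TZVP//B3LYP-D3(BJ)/def2-SVP raises the barrier, counted from the separated molecules, by 2.6 kcal/mol. For the other one, in electronic energy in the gas phase, the change from B3LYP-D3(BJ)/def2-SVP to ωB97X-D/def2-SVP//B3LYP-D3(BJ)/def2-SVP moves the barrier, counted from the separated molecules, by 0.9 kcal/mol: the two values count as about the same.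

How high, then, is the saddle point itself on each scale? Beginning with the geometry's own level and keeping the order just taken, the barrier in electronic energy above the separated molecules in the gas phase, always with the saddle point and the minima on both sides as optimised at B3LYP-D3(BJ)/def2-SVP, comes to 15.0 kcal/mol at B3LYP-D3(BJ)/def2-SVP, 22.5 kcal/mol at B3LYP/6-31G(d), 17.6 kcal/mol at M06-2X/6-311+G(d,p), 17.6 kcal/mol at ωB97M-V/def2-TZVP and 15.9 kcal/mol at ωB97X-D/def2-SVP.

Now the two sides of the reaction, in the same order of levels. The calculation arrives at a reaction energy that comes to -3.0 kcal/mol between the separate, relaxed molecules of the two sides, in electronic energy at B3LYP-D3(BJ)/def2-SVP in the gas phase. Next in the series stands a reaction energy that comes to 3.4 kcal/mol between the separate, relaxed molecules of the two sides, in electronic energy at B3LYP/6-31G(d)//B3LYP-D3(BJ)/def2-SVP in the gas phase. Then comes a reaction energy that comes to -6.2 kcal/mol between the separate, relaxed molecules of the two sides, in electronic energy at M06-2X/6-311+G(d,p)//B3LYP-D3(BJ)/def2-SVP in the gas phase. The fourth entry is a reaction energy that comes to -6.5 kcal/mol between the separate, relaxed molecules of the two sides, in electronic energy at ωB97M-V/def2-TZVP//B3LYP-D3(BJ)/def2-SVP in the gas phase. Closing the series is a reaction energy that comes to -7.5 kcal/mol between the separate, relaxed molecules of the two sides, in electronic energy at ωB97X-D/def2-SVP//B3LYP-D3(BJ)/def2-SVP in the gas phase.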